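Note to self on this one. Bonds to make, reading `O=[N+]([O-])c1cccc([N:7]=[N+:3]=[N-:6])c1.FC(F)(F)[C:5]#[N:9]>>O=[N+]([O-])c1cccc(-[n:7]2[n:3][n:6][n:9][c:5]2C(F)(F)F)c1`: N7-C5 and N6-N9. No bond breaks outright. N3-N6 and C5-N9 both stay in the product, as links of the new ring.

The step drawn here, read from left to right, is a 1,3-dipolar cycloaddition of an organic azide to a nitrile.

Atom bookkeeping from the drawing. N7 is the azide nitrogen that carries the aryl ring, N3 is the middle one and N6 the terminal one. C5 is the nitrile carbon with the trifluoromethyl group on it, and N9 is the nitrile nitrogen. Closing both new bonds gives a five-membered ring running through N7, N3, N6, N9 and C5, with the aryl ring on N7 and the trifluoromethyl group on C5. The nitro group stands meta to the azide and has no bond in the drawn change. The formal charges on N3 and N6 are gone in the product as drawn, while the nitro group keeps its own.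

The saddle point and the minima on both sides were optimised at B3LYP-D3(BJ)/def2-SVP. The other two levels here, B3LYP/def2-SVP and PBE0-D3(BJ)/def2-SVP, are single points on those structures. Open questions for later me: how high is the saddle point above the two separated molecules? What does each of the other levels give for this same saddle point? And how far does each one sit from the geometry's own number?

One convention for the rest of these notes: what follows is electronic energy at B3LYP-D3(BJ)/def2-SVP in the gas phase wherever nothing else is named, with each barrier counted from the separated molecules. The geometry's own level has a barrier of 16.4 kcal/mol in electronic energy above the separated molecules at B3LYP-D3(BJ)/def2-SVP in the gas phase. On the same structures, the first single point gives a barrier of 22.1 kcal/mol in electronic energy above the separated molecules at B3LYP/def2-SVP//B3LYP-D3(BJ)/def2-SVP in the gas phase. The other single point comes to a barrier of 15.9 kcal/mol in electronic energy above the separated molecules at PBE0-D3(BJ)/def2-SVP//B3LYP-D3(BJ)/def2-SVP in the gas phase.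

Now the reaction energies, in the same order of levels. For the geometry's own level the calculation has a reaction energy in electronic energy between the separate, relaxed molecules of the two sides at B3LYP-D3(BJ)/def2-SVP in the gas phase that comes to -31.7 kcal/mol. The first single point yields a reaction energy in electronic energy between the separate, relaxed molecules of the two sides at B3LYP/def2-SVP//B3LYP-D3(BJ)/def2-SVP in the gas phase that comes to -25.8 kcal/mol. The remaining entry is a reaction energy in electronic energy between the separate, relaxed molecules of the two sides at PBE0-D3(BJ)/def2-SVP//B3LYP-D3(BJ)/def2-SVP in the gas phase that comes to -40.4 kcal/mol.

Finally the shifts against the geometry's own level, starting with the dispersion term inside it. At B3LYP-D3(BJ)/def2-SVP, in electronic energy, the D3(BJ) dispersion term lowers the barrier, counted from the separated molecules, by 5.7 kcal/mol. Then the remaining single point. In electronic energy in the gas phase, the change from B3LYP-D3(BJ)/def2-SVP to PBE0-D3(BJ)/def2-SVP//B3LYP-D3(BJ)/def2-SVP moves the barrier, counted from the separated molecules, by 0.5 kcal/mol, which counts as about the same.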